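Colleagues, in `c1c(ccc(c1NC(=O)Nc1c[n:2]cnc1)C(C)(C)C)C#N.[CH3:3][Br:6]>>CC(C)(c1c(cc(cc1)C#N)NC(=O)Nc1c[n+:2]([CH3:3])cnc1)C.[Br-:6]` two bonds concern us: N2-C3 forms and C3-Br6 breaks. The substrate holds a six-membered ring with two nitrogens, joined through a urea linkage to a benzene ring that bears the cyano group and a tert-butyl group. N2 is one of those two ring nitrogens, and C3 is the carbon of the bromomethane. In the product N2 carries the methyl group and a formal positive charge, and Br6 stands apart as bromide with a negative charge.

What happens here is an SN2 attack on an alkyl halide by a pyridine-type ring nitrogen.

Now we come to our questions. How high is the barrier of this step? Which kind of energy do we quote when we say "the barrier"? And from which zero do we count it? One saddle point carries several numbers here, all of them correct.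

Let us fix our terms: the measure is gas-phase electronic energy, from the separated molecules, unless said otherwise. The neural network potential OrbMol v2 provided coordinates and energies. On that footing the calculation gives this step a 31.2 kcal/mol barrier in electronic energy above the separate molecules. The barrier belongs to a single starting conformer.

We now leave the bare electronic energy and write free energy on the board. In the treatment after Grimme, each vibration's entropy lies between that of a harmonic oscillator and that of a free rotor, the softer vibrations standing closer to the rotor, while zero-point energy and enthalpy stay harmonic. With that treatment, we find a 43.3 kcal/mol barrier in free energy (298 K and 1 atm, low modes treated after Grimme) above the separate molecules. The barrier counted from the separated molecules climbs by 12.1 kcal/mol once free energy takes the place of electronic energy.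

Next, where do we place the zero? Two partners give us two choices: the separated molecules, or the pair that they form. From the complex of both partners the electronic barrier is 2.2 kcal/mol higher than from the isolated molecules. Written out in full, this step has a 33.4 kcal/mol barrier in electronic energy above the two partners' complex. Beside it on the board we put a 36.3 kcal/mol barrier in free energy above the partners' complex. The potential stands in for ωB97M-V/def2-TZVPD.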